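`CC[C@H:3]([CH2:8]C(F)(F)F)[O:1][C:2](SC)=[S:7]>>CC/[CH:3]=[CH:8]\C(F)(F)F.CS[C:2](=[O:1])[SH:7]`

`CCOC(=O)[CH2:8][C@@H:3](CC)[O:1][C:2](SC)=[S:7]>>CCOC(=O)/[CH:8]=[CH:3]\CC.CS[C:2](=[O:1])[SH:7]`

The two reactions drawn here belong to one class: read from left to right, each is a Chugaev elimination.

The two structures differ in one group: C8 bears a trifluoromethyl group in the trifluoromethyl member and an ethoxycarbonyl group in the ethoxycarbonyl member. Each reactant is a xanthate ester. O1 links C3, a secondary carbon that also bears an ethyl group, to the thiocarbonyl carbon C2, and C2 carries a methylthio group and the doubly bonded S7. C8 is the methylene carbon attached to C3, and H8 is one of its two hydrogens. In both reactions one bond forms, H8-S7, and two break, H8-C8 and C3-O1. C8-C3 rises to a double bond, O1-C2 rises to a double bond, and C2-S7 drops to a single bond. The reacting atoms H8, S7, C2, O1, C3 and C8 form a ring of six atoms at the transition state. The varied group sits directly on a reacting atom, C8, the atom that gives up H8. The products are an alkene, with the ethyl group on C3 and the varied group on C8, and a methyl dithiocarbonate in which C2 bears O1 as a carbonyl oxygen, the methylthio group and S7 as a thiol sulfur carrying the former H8.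

The two barriers have the same kind of zero: the reactant at its lowest located minimum; both levels use one set of geometries, optimised at B3LYP-D3(BJ)/def2-SVP; two barriers that lie 1.0 kcal/mol or less apart count as too close to call; the numbers compared are electronic energies in the gas phase.

For the trifluoromethyl member the barrier at M06-2X/def2-TZVP is 47.0 kcal/mol, for the ethoxycarbonyl member it is 43.3 kcal/mol; between the two lies a gap of 3.7 kcal/mol, the ethoxycarbonyl member being the lower.

The trifluoromethyl member's barrier stands at 45.1 kcal/mol and the ethoxycarbonyl member's at 41.8 kcal/mol at ωB97M-V/def2-TZVP: the ethoxycarbonyl member has the lower barrier, by 3.3 kcal/mol.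

The barriers move by -1.9 kcal/mol for the trifluoromethyl member and by -1.5 kcal/mol for the ethoxycarbonyl member between M06-2X/def2-TZVP and ωB97M-V/def2-TZVP; the gap between the two, counted as the ethoxycarbonyl member's barrier less the trifluoromethyl member's, changes from -3.7 kcal/mol to -3.3 kcal/mol, by 0.4 kcal/mol.

Taking the counted pairs of the class together, 118 pairs of 132 reactions, the median size of a barrier's move is 1.6 kcal/mol, that of a gap's move 0.2 kcal/mol; 0.5 kcal/mol or less is the move of eight gaps in ten; 78 of the pairs have a gap that is called at M06-2X/def2-TZVP: at ωB97M-V/def2-TZVP the order is kept in 74 of these, turned round in none and too close to call in 4; this pair is one of those counted.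

Where a further pair of the class comes in, carry the gap over from M06-2X/def2-TZVP to ωB97M-V/def2-TZVP unchanged and allow 0.5 kcal/mol, which covers eight cases of ten; against a gap's 0.2 kcal/mol, a barrier's own median move is 1.6 kcal/mol: twice as much or more; these numbers are on the change of level alone, not on how true either level is.

This pair's gap moves by 0.4 kcal/mol, within the allowance of 0.5 kcal/mol; the ethoxycarbonyl member has the lower barrier at M06-2X/def2-TZVP and at ωB97M-V/def2-TZVP alike: the order holds.

How often such an estimate holds was counted on some computed cases of the class; for further cases it may hold less often.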